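`C/[C:4](=[N:9]\c1cccc(F)c1)[O:1][c:3]1ccccc1`

Which bonds have to be made and broken among the labelled atoms C3, N9, O1 and C4 in `C/[C:4](=[N:9]\c1cccc(F)c1)[O:1][c:3]1ccccc1>>C[C:4]([N:9](c1cccc(F)c1)[c:3]1ccccc1)=[O:1]`?

As drawn, from left to right, this step is a Chapman rearrangement.

The bond to be made is C3-N9, and the bond to be broken is C3-O1. These are the two bonds that appear and vanish as drawn. C3 is the carbon of the phenyl ring that is joined to oxygen in the reactant, and N9 is the nitrogen of the carbon-nitrogen double bond.

What happens to the bonds that remain between the reacting atoms? C4-N9 drops to a single bond, and O1-C4 rises to a double bond. C4 keeps both of its neighbours, N9 and O1, and the change between them is one of bond order.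

What sits at these atoms in the reactant, an imidate? C4 bears a methyl group, which takes no part in the bond changes as drawn. O1 stands between C4 and C3, and the six-membered ring at C3 has no substituent. N9 bears the second ring, a fluorophenyl group, with the fluorine meta to the ring carbon joined to N9.

What is new in the product? It is an amide, an isomer of the reactant. O1 is now a carbonyl oxygen with C4 as its sole neighbour, and N9 bears both rings beside the acetyl group.

In this class one molecule passes through the saddle point; level, geometries and harmonic frequencies: B3LYP-D3(BJ)/def2-SVP; an ideal gas, 298.15 K, 1 atm; barriers count from the reactant at its lowest located minimum. Added here are the changes in zero-point energy and thermal enthalpy and the entropy term, which is minus the temperature times the change in entropy. The barrier goes from 42.1 kcal/mol in electronic energy to 41.6 kcal/mol in free energy: by -0.5 kcal/mol. Over 127 counted reactions of the class: a median of -1.0 kcal/mol, -1.7 kcal/mol to -0.5 kcal/mol for four in five; here it lies at the upper end of that range. For a further reaction of the class: its electronic barrier less 1.0 kcal/mol, margin 0.7 kcal/mol: enough in at least four of five counted reactions. What the median correction gives here, 41.1 kcal/mol, misses the computed 41.6 kcal/mol by 0.5 kcal/mol: inside the margin.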